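`[F-:1].C[C@H:9]([CH3:4])[F:8]`

The substrate `C[CH:9]([CH3:4])[F:8]` carries a fluorine, F8, on its central carbon C9, and C9 bears two methyl groups and one hydrogen. One of these methyl groups holds C4 with the hydrogen H4. The other partner is the bare anion `[F-]`, labelled F1. In the step written as `[F-:1].C[C@H:9]([CH3:4])[F:8]>>[FH:1].C[CH:9]=[CH2:4].[F-:8]`, the bond F1-H4 forms, H4-C4 breaks, C9-F8 breaks, and C4-C9 rises to a double bond. The products are `F`, `C=CC` and a second fluoride ion. The transition state located for this step has the anti shape.

From the structures alone, the forecaster reasoned that the strong carbon-fluorine bond would make the leaving group reluctant. It reasoned that negative charge should therefore build up on C4, where no substituent would help to carry it. The forecaster thought that the strength of the new bond to hydrogen should help the step along. It also expected the polar medium to favour the compact anion over the spread-out charge of the transition state, which would add to the barrier. For the reaction energy, the forecaster argued that the same anion is consumed and released, so that the balance should be a trade of bonds. It expected that trade to release some energy.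

A convention is needed at this point: what follows is electronic energy at ωB97M-V/def2-TZVP on geometries from B3LYP-D3(BJ)/ma-def2-SVP (with p functions on hydrogen) in a conductor-like polarizable continuum model of acetonitrile wherever nothing else is named, with each barrier counted from the separated molecules; the geometries were optimised in that medium too. For the anti saddle point the calculation gives a barrier in electronic energy above the separated molecules at ωB97M-V/def2-TZVP//B3LYP-D3(BJ)/ma-def2-SVP (with p functions on hydrogen) in a conductor-like polarizable continuum model of acetonitrile that comes to 25.3 kcal/mol. On the barrier: the blind forecast of 24.0 kcal/mol for the barrier in electronic energy above the separated molecules at ωB97M-V/def2-TZVP//B3LYP-D3(BJ)/ma-def2-SVP (with p functions on hydrogen) in a conductor-like polarizable continuum model of acetonitrile was 1.3 kcal/mol too low, which counts as a hit. The balance between the two sides is given by the calculation as an 18.2 kcal/mol reaction energy in electronic energy between the separate, relaxed molecules of the two sides at ωB97M-V/def2-TZVP//B3LYP-D3(BJ)/ma-def2-SVP (with p functions on hydrogen) in a conductor-like polarizable continuum model of acetonitrile. On the reaction energy: the blind forecast of -8.0 kcal/mol for the reaction energy in electronic energy between the separate, relaxed molecules of the two sides at ωB97M-V/def2-TZVP//B3LYP-D3(BJ)/ma-def2-SVP (with p functions on hydrogen) in a conductor-like polarizable continuum model of acetonitrile was 26.2 kcal/mol too low.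

The same saddle point can also be counted from another starting point. With the zero moved to the encounter of fluoride and substrate, the calculation gives a barrier in electronic energy above the complex of the two partners at ωB97M-V/def2-TZVP//B3LYP-D3(BJ)/ma-def2-SVP (with p functions on hydrogen) in a conductor-like polarizable continuum model of acetonitrile that comes to 28.7 kcal/mol. At the geometry's own level, the barrier in electronic energy at B3LYP-D3(BJ)/ma-def2-SVP (with p functions on hydrogen) in a conductor-like polarizable continuum model of acetonitrile counted from the complex of the two partners and that counted from the separated molecules lie 0.6 kcal/mol apart, which counts as about the same. The depth of the complex is no sharp number here: in a double-zeta basis close partners borrow each other's basis functions, and that lowers both the complex and the transition state by a few kcal/mol against the separated molecules.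

The level of theory is the next thing to vary: with the saddle point and the minima on both sides kept as optimised at B3LYP-D3(BJ)/ma-def2-SVP (with p functions on hydrogen), the barrier in electronic energy above the separated molecules in a conductor-like polarizable continuum model of acetonitrile comes to 26.7 kcal/mol at B3LYP-D3(BJ)/ma-def2-SVP (with p functions on hydrogen), 21.8 kcal/mol at B3LYP-D3(BJ)/def2-TZVP, 27.9 kcal/mol at M06-2X/def2-TZVP, 26.7 kcal/mol at ωB97X-D/def2-TZVP and 25.3 kcal/mol at ωB97M-V/def2-TZVP. The medium comes at the end, and here the calculation finds that going from the gas phase to a conductor-like polarizable continuum model of dichloromethane at B3LYP-D3(BJ)/ma-def2-SVP (with p functions on hydrogen), both on the geometries optimised in a conductor-like polarizable continuum model of acetonitrile, in electronic energy, raises the barrier, counted from the separated molecules, by 26.7 kcal/mol. For the medium of the geometries, going from the gas phase to a conductor-like polarizable continuum model of acetonitrile at B3LYP-D3(BJ)/ma-def2-SVP (with p functions on hydrogen), both on the geometries optimised in a conductor-like polarizable continuum model of acetonitrile, in electronic energy, raises the barrier, counted from the separated molecules, by 29.1 kcal/mol. For the third continuum, going from the gas phase to a conductor-like polarizable continuum model of water at B3LYP-D3(BJ)/ma-def2-SVP (with p functions on hydrogen), both on the geometries optimised in a conductor-like polarizable continuum model of acetonitrile, in electronic energy, raises the barrier, counted from the separated molecules, by 29.6 kcal/mol.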